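Which end of this triple bond ends up on nitrogen?

I start from the structures. The ring partner is `O=C1CC[N+:8](=[CH2:6])[N-:7]1`. Its five-membered ring holds N7 and N8 side by side. N7 carries the formal negative charge and is bonded to the carbonyl carbon. N8 carries the formal positive charge. It holds C6, a methylene end outside the ring, by a double bond. The reacting stretch runs C6, N8, N7, and its two ends are C6 and N7.

The other molecule is `C[C:9]#[C:2]CC#N`. C9 carries the methyl group. C2 carries the cyanomethyl group. The cyano group is drawn alike on both sides of the reaction, and I leave it alone.

Now the fork. C6 needs a new partner. N7 needs a new partner. The triple bond offers C2 and C9. That leaves two pairings, and I name them.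

On path 2, C6-C2 forms and N7-C9 forms, giving `C[C:9]1=[C:2](CC#N)[CH2:6][N:8]2CCC(=O)[N:7]21`. On path 1, C6-C9 forms and N7-C2 forms, giving `C[C:9]1=[C:2](CC#N)[N:7]2C(=O)CC[N:8]2[CH2:6]1`.

I check what the drawings share. On both paths C6-N8 drops to a single bond. C2 and C9 stay joined, now by a double bond. Each product as drawn has two five-membered rings sharing a nitrogen-nitrogen bond. The atoms are the same in both. The pairing is what differs.

Three things are open. How high is the barrier on each path? Do the two barriers stand apart? How do the two products compare?

I go to the transition states and take the pairings one at a time. I begin with C6 meeting C2. The optimised structure has C6-C2 at 2.14 Å and N7-C9 at 2.35 Å at the transition state of path 2. I turn to C6 meeting C9. Here the optimised structure has C6-C9 at 2.16 Å and N7-C2 at 2.31 Å at the transition state of path 1.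

How far have these bonds come? I fix the yardstick for that. By bond order is meant the Wiberg bond order in the IAO basis, at B3LYP-D3(BJ)/def2-SVP. As for where each saddle point stands on its path, the transition state is early in both paths. I also want the two paths side by side, on progress and on how evenly the new bonds grow. The two paths are about the same in the mean share of their change in bond order that the two forming bonds have made and the synchronicity, all at the transition state.

Now the heights. What follows is electronic energy at ωB97M-V/def2-TZVP on geometries from B3LYP-D3(BJ)/def2-SVP in the gas phase, with each barrier counted from the separated molecules, wherever nothing else is named. The barrier in electronic energy above the separated molecules at ωB97M-V/def2-TZVP//B3LYP-D3(BJ)/def2-SVP in the gas phase on path 2, 8.5 kcal/mol, and that on path 1, 8.9 kcal/mol, are about the same. I write the gap out on its own. The barrier in electronic energy above the separated molecules at ωB97M-V/def2-TZVP//B3LYP-D3(BJ)/def2-SVP in the gas phase of path 1 and that of path 2 lie 0.4 kcal/mol apart, which counts as about the same.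

Back to my opening question. Which end of the triple bond goes to N7, the methyl end or the cyanomethyl end? Path 2 and path 1 lie too close to name a winner.

What differs between the paths is where the two groups land. In the path 2 product, the methyl-bearing C9 is bonded to N7 and the cyanomethyl-bearing C2 is bonded to C6. In the path 1 product those two places are swapped. These are two different molecules, and I compare them next. The reaction energy in electronic energy between the separate, relaxed molecules of the two sides at ωB97M-V/def2-TZVP//B3LYP-D3(BJ)/def2-SVP in the gas phase on path 1, -59.4 kcal/mol, is higher than that on path 2, -60.9 kcal/mol.

One more reading remains, from the method behind the geometries. The barrier in electronic energy above the separated molecules at B3LYP-D3(BJ)/def2-SVP in the gas phase on path 2, 3.4 kcal/mol, and that on path 1, 4.1 kcal/mol, are about the same.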